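`CC(C)C(=O)[CH:9]=[CH2:2].C1CC1[C:8](=[O:10])[O:7][OH:3]`

Reading the drawing, no energies yet. C9 carries the acyl group, a carbonyl with an isopropyl group behind it, and C2 is the plain methylene end of the double bond. On the peracid, C8 bears the cyclopropyl ring, with O10 double-bonded to it and O7 singly bonded. O7 is joined to O3, and O3 carries H3.

The step as drawn: `CC(C)C(=O)[CH:9]=[CH2:2].C1CC1[C:8](=[O:10])[O:7][OH:3]>>CC(C)C(=O)[C@H:9]1[CH2:2][O:3]1.C1CC1[C:8]([OH:10])=[O:7]`.

As drawn, from left to right, this step is an epoxidation of an alkene by a peracid (the Prilezhaev reaction).

Three bonds form, C2-O3, C9-O3 and H3-O10, and two break, O3-H3 and O3-O7. C2-C9 drops to a single bond, C8-O10 drops to a single bond, and O7-C8 gains double-bond character.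

The forecaster expected all these bond changes to pass through a single transition state, with no intermediate on the way. It reasoned that the acyl group on C9 would make the alkene a poorer nucleophile than a simple alkyl-substituted one, and that the barrier would be higher than for an electron-rich olefin. The forecaster reasoned that positive charge at C9 would be disfavoured next to the ketone, and that O3 would approach C2 more closely, with C2-O3 forming ahead of C9-O3. It reasoned that the deactivated alkene would push the transition state somewhat later than for electron-rich alkenes, and it judged the transition state to be central.

Conventions for the path: what follows is electronic energy at B3LYP-D3(BJ)/def2-SVP in the gas phase, with each barrier counted from the complex of the two partners, wherever nothing else is named. Also, by bond order is meant the Wiberg bond order in the IAO basis, by charge the IAO charge.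

Watch the atoms around O3, namely C2, C9, H3 and O7: once 5% of the stretch of the path in which the bonds change lies behind, the electronic energy at B3LYP-D3(BJ)/def2-SVP in the gas phase has come to 11.9 kcal/mol above the complex of the two partners; C2-O3 measures 2.29 Å (bond order 0.08), C9-O3 measures 2.47 Å (0.05), H3-O10 measures 1.69 Å (0.11), O3-H3 measures 1.00 Å (0.74), O3-O7 measures 1.49 Å (0.91).

Where does the transition state lie? 41% of the stretch of the path in which the bonds change lies before the transition state.

Here O3-O7 is the bond to look at, next to the two contacts at C2 and C9: once 41% of the stretch of the path in which the bonds change lies behind, the electronic energy at B3LYP-D3(BJ)/def2-SVP in the gas phase has come to 22.8 kcal/mol above the complex of the two partners; C2-O3 measures 1.90 Å (bond order 0.42), C9-O3 measures 2.15 Å (0.28), H3-O10 measures 1.58 Å (0.17), O3-H3 measures 1.02 Å (0.69), O3-O7 measures 1.84 Å (0.51).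

The point at 41% of that stretch is not the path's end: its energy stands 72.1 kcal/mol above the minimum at the product end of the path. The step comes with a -49.3 kcal/mol reaction energy at B3LYP-D3(BJ)/def2-SVP in the gas phase, in electronic energy, between the minima at the two ends of the path.

How high is the climb? The calculation arrives at a 32.8 kcal/mol barrier at ωB97M-V/def2-TZVP//B3LYP-D3(BJ)/def2-SVP in the gas phase, in electronic energy, above the complex of the two partners. Along the path itself stands a 22.8 kcal/mol barrier at B3LYP-D3(BJ)/def2-SVP in the gas phase, in electronic energy, above the complex of the two partners. The blind forecast of 20.0 kcal/mol for the barrier in electronic energy above the complex of the two partners at B3LYP-D3(BJ)/def2-SVP in the gas phase lies 2.8 kcal/mol under the calculated value.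

Now the bond orders at the saddle point: the blind forecast that the transition state would be central does not hold: at the transition state the several forming and breaking bonds stand, on average, at 30% of their change in bond order; under 40% counts as early and over 60% as late, so it is early; the per cent of the stretch measures something else, the place on the way.

Do the bonds change together or one after the other? Along the path O3-O7 changes before H3-O10, and along the path C2-O3 changes before O3-H3. Along the path H3-O10 and O3-H3 change together. Along the path C9-O3 lags behind O3-O7.

The blind forecast that the path would run in one stage holds: along the path the bonds change in one stage.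

As for the two bonds at O3 that close on the alkene carbons, the forecast that C2-O3 would change before C9-O3 along the path has the numbers leaning in its favour: they put C2-O3 ahead, though not by enough on every measure for a firm call.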